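Let us begin with what the forecaster could see, and what it could not. It had the structures, the bonds that change and the question, and it had no number of the calculation. We write the same thing on the board: `CCC[N:1]1[C@]2(c3c(-c4c2n2ccnc2c(n4)O)cccc3)CCC1.O=C([CH2:7][Cl:3])NC>>CCC[N@@+:1]1([CH2:7]C(=O)NC)CCC[C@@]12c1ccccc1-c1nc(O)c3nccn3c12.[Cl-:3]`. The step is a substitution of halide by a tertiary amine.

What can we read off the drawing? N1 sits in a five-membered ring, carries a propyl group, and has the spiro carbon as a ring neighbour. C7 is a methylene carbon between Cl3 and the amide carbonyl of the chloroacetamide. N1-C7 forms and C7-Cl3 breaks. Both reactants are neutral, whereas the product side has a positive formal charge on N1 and a chloride ion.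

Now the forecaster's reasoning, in brief. The forecaster reasoned that two neutral molecules giving a cation and an anion would pay heavily for charge separation. It expected much of the carbon-chlorine stretching to be done at the transition state for that reason. The forecaster thought the neighbouring amide carbonyl should help C7 accept the nucleophile. It also reasoned that the large substrate might help to spread the charge. Against this, the forecaster argued that N1 lay right beside a fully substituted spiro carbon, and that its approach to C7 would cost energy. The forecaster concluded that the forming nitrogen-carbon bond should remain somewhat long. It reasoned that bringing two molecules together should add a further free-energy cost on top of the electronic barrier. The forecaster expected a carbon-chlorine bond stretched beyond its normal length and a nitrogen-carbon bond longer than a finished ammonium bond.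

With those expectations on the board, we take up the numbers.

Now to the height of the climb: barriers count from the isolated molecules, in gas-phase free energy (298 K, 1 atm, Grimme's treatment of low modes), save where noted. OrbMol v2 (a neural network potential) supplied both energies and geometries. The computation yields a 49.1 kcal/mol barrier. The blind forecast of 32.0 kcal/mol for the barrier lay 17.1 kcal/mol too low. The barrier comes from a single starting conformer.

Next we ask how far the two bonds have come, and one note belongs here: bond orders (Wiberg) and charges come from GFN2-xTB. The computed structure has N1-C7 with a bond order of 0.40 in the transition state and C7-Cl3 with a bond order of 0.46.

Now the distances, one bond at a time, beginning with the new bond between N1 and C7. We read an N1-C7 distance of 1.50 Å in the path's last minimum against an N1-C7 distance of 1.99 Å at the saddle point. The forecast of 2.00 Å for N1-C7 came out 0.01 Å too long.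

That leaves the bond to chlorine. The optimised structures give C7-Cl3 of length 1.78 Å at the reactant end and a C7-Cl3 distance of 2.38 Å in the transition state. The forecast of 2.38 Å for C7-Cl3 turned out right to the printed digit. The potential mimics ωB97M-V with def2-TZVPD.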